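`N#C/[CH:3]=[CH:7]/[CH:8]=[CH2:5].CC(C)[CH:6]=[O:9]`

Two bonds have to be made in this reaction, and each joins the two molecules: C3-C6 forms between one end of the diene and the carbonyl carbon of the aldehyde, and C5-O9 forms between the other end of the diene and the carbonyl oxygen. Three double bonds change in the same step: C3-C7 drops to a single bond, C8-C5 drops to a single bond, and C6-O9 drops to a single bond. C7-C8, the single bond at the centre of the diene, rises to a double bond.

The diene is `N#C/[CH:3]=[CH:7]/[CH:8]=[CH2:5]`, an open chain of four carbons linked in the sequence C3, C7, C8, C5. C5 is a methylene end with two hydrogens and no substituent. C3 carries one hydrogen and the cyano group, which therefore sits directly on a reacting atom. C7 and C8 each carry one hydrogen. The other partner is `CC(C)[CH:6]=[O:9]`, an aldehyde in which C6 is double-bonded to O9 and carries one hydrogen and an isopropyl group. That group also sits directly on a reacting atom. At the transition state the reacting atoms form a ring of six atoms, and the approach is exo.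

The product is `CC(C)[C@@H:6]1[C@@H:3](C#N)[CH:7]=[CH:8][CH2:5][O:9]1`. Its ring has six members, five carbons and one oxygen, and runs O9, C6, C3, C7, C8, C5 and back to O9. The isopropyl group stays on C6, now bonded to both O9 and C3. The cyano group stays on C3, so the two substituents stand on neighbouring ring carbons. C3 is also bonded to C7, one end of the ring double bond, while C5 is a ring methylene between C8 and O9. C3 and C6 are stereocentres, each drawn with a defined configuration.

36 reactions that we have computed ourselves make up a card of this reaction's class: each, as drawn, a hetero-Diels-Alder reaction of a diene with a heterodienophile, each with a path that joins its two ends; all of them are computed here along the path that takes the exo approach, and pair butadiene or a 1-substituted open-chain diene with an aliphatic aldehyde. At ωB97M-V/def2-TZVP//B3LYP-D3(BJ)/def2-SVP in the gas phase, all energies are electronic; a barrier counts from the separated molecules. On the card the middle eight tenths of the barriers run from 21.1 kcal/mol to 30.8 kcal/mol, around a median of 27.4 kcal/mol. How far such an estimate carries, the members show: left out in turn and given the median of the others, they are missed by 2.8 kcal/mol on the mean; for 50% of them the estimate lies within two kcal/mol. Made without this reaction, the estimate is 27.5 kcal/mol. Computed for this reaction itself, the barrier is 26.4 kcal/mol. Against the card's middle eight tenths this barrier lies inside the span. The estimate came out 1.1 kcal/mol too high, a miss smaller than the card's mean error of 2.8 kcal/mol. At the saddle point, for C3-C6 the card's middle eight tenths run from 2.00 Å to 2.19 Å, the card's estimate is 2.08 Å, the calculated length 2.19 Å; for C5-O9 the card's middle eight tenths run from 1.87 Å to 2.05 Å, the card's estimate is 1.99 Å, the calculated length 1.89 Å. The saddle point is central, judged by how far the bond changes have come.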